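In `C[N-:5][N+:4]#[C:7]C1CC1.CN(C)[C:2]#[N:1]>>CN(C)[c:2]1[n:5](C)[n:4][c:7](C2CC2)[n:1]1` two bonds have to be made: C7-N1 joins the carbon that carries the cyclopropyl group to the nitrogen of the cyano group, and N5-C2 joins the nitrogen that carries the methyl group to the carbon of the cyano group. Nothing has to break outright. C7-N4 and N1-C2, both drawn as triple bonds, keep their atoms joined in the product, where they stand in a ring.

Read around that ring, the atoms run C2, N5, N4, C7, N1: five atoms, with the methyl group on N5, the cyclopropyl group on C7 and the dimethylamino group on C2. The step drawn here, read from left to right, is a 1,3-dipolar cycloaddition of a nitrile imine to a cyano group.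

How high is the saddle point on the way from the two separate molecules to this ring? Throughout, the level is ωB97M-V/def2-TZVP//B3LYP-D3(BJ)/def2-SVP in the gas phase, the energies are given in electronic energy and a barrier is counted from the separated molecules, unless something else is named. For the step as drawn, the calculation finds a 6.0 kcal/mol barrier in electronic energy above the separated molecules at ωB97M-V/def2-TZVP//B3LYP-D3(BJ)/def2-SVP in the gas phase.

Where does that count begin? The same saddle point carries a second number, a 13.6 kcal/mol barrier in electronic energy above the complex of the two partners at ωB97M-V/def2-TZVP//B3LYP-D3(BJ)/def2-SVP in the gas phase.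

How far apart do the two zeros lie on the level that supplied the geometries? Counted from the complex of the two partners the barrier in electronic energy at B3LYP-D3(BJ)/def2-SVP in the gas phase is 10.5 kcal/mol higher than counted from the separated molecules. The depth of the complex is no sharp number here: in a double-zeta basis close partners borrow each other's basis functions, and that lowers both the complex and the transition state by a few kcal/mol against the separated molecules.

Does the height depend on the level of theory? The structures can stay as they are while the energy is taken anew. Keeping the structures of the saddle point and of the minima on both sides as B3LYP-D3(BJ)/def2-SVP gave them, the barrier in electronic energy above the separated molecules in the gas phase is 3.7 kcal/mol at B3LYP-D3(BJ)/def2-SVP, 6.8 kcal/mol at M06-2X/6-311+G(d,p), 3.3 kcal/mol at PBE0-D3(BJ)/def2-SVP, 5.9 kcal/mol at PBE0-D3(BJ)/def2-TZVP and 6.0 kcal/mol at ωB97M-V/def2-TZVP.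

How far does each of three levels stand from the one that gave the geometries? Taken in turn, with B3LYP-D3(BJ)/def2-SVP as the reference, M06-2X/6-311+G(d,p)//B3LYP-D3(BJ)/def2-SVP gives a barrier, counted from the separated molecules, that is 3.1 kcal/mol higher, in electronic energy in the gas phase. Next, with B3LYP-D3(BJ)/def2-SVP as the reference, PBE0-D3(BJ)/def2-SVP//B3LYP-D3(BJ)/def2-SVP moves the barrier, counted from the separated molecules, by no more than 0.4 kcal/mol, in electronic energy in the gas phase: the two values count as about the same. And for the last of the three, with B3LYP-D3(BJ)/def2-SVP as the reference, PBE0-D3(BJ)/def2-TZVP//B3LYP-D3(BJ)/def2-SVP gives a barrier, counted from the separated molecules, that is 2.2 kcal/mol higher, in electronic energy in the gas phase.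

What happens to the barrier once a continuum surrounds the reacting pair? Two solvents enter here, each under two continuum models. The barrier, counted from the separated molecules, rises by 3.1 kcal/mol on the way from the gas phase into a conductor-like polarizable continuum model of toluene, at B3LYP-D3(BJ)/def2-SVP, in electronic energy. With the other model of that solvent, the barrier, counted from the separated molecules, rises by 3.4 kcal/mol on the way from the gas phase into the SMD (solvation model based on density) continuum model of toluene, at B3LYP-D3(BJ)/def2-SVP, in electronic energy. Turning to the second solvent, the barrier, counted from the separated molecules, rises by 5.7 kcal/mol on the way from the gas phase into a conductor-like polarizable continuum model of acetonitrile, at B3LYP-D3(BJ)/def2-SVP, in electronic energy. Again with the other model, the barrier, counted from the separated molecules, rises by 5.8 kcal/mol on the way from the gas phase into the SMD (solvation model based on density) continuum model of acetonitrile, at B3LYP-D3(BJ)/def2-SVP, in electronic energy.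

Where does the step lead? It ends at the ring `CN(C)[c:2]1[n:1][c:7](C2CC2)[n:4][n:5]1C`, with C7-N1 and N5-C2 in place. The path shows a reaction energy of -75.7 kcal/mol in electronic energy between the minima at the two ends of the path at B3LYP-D3(BJ)/def2-SVP in the gas phase. The step carries a reaction energy of -82.6 kcal/mol in electronic energy between the minima at the two ends of the path at ωB97M-V/def2-TZVP//B3LYP-D3(BJ)/def2-SVP in the gas phase.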